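The question is what barrier, what lengths of the forming bonds and what kind of transition state belong to the step `C[N-:7][N+:5]#[C:6]c1ccccc1.CCO[C:4]#[CH:2]>>CCO[c:4]1[c:6](-c2ccccc2)[n:5][n:7](C)[cH:2]1`.

The forecaster reasoned that the oxygen lone pair of the ethoxy group would push density onto C2 and leave C4 as the electrophilic end. As drawn, from left to right, this step is a 1,3-dipolar cycloaddition of a nitrile imine to an alkyne. Partner A is `C[N-:7][N+:5]#[C:6]c1ccccc1`, which bears N5, C6 and N7, and partner B is `[CH:2]#[C:4]OCC`, which bears C2 and C4.

The structures can be read directly. In partner A, N5 stands between C6 and N7, C6 carries the phenyl ring, and N7 carries the methyl group. N5 bears a formal positive charge and N7 a formal negative charge. In partner B, C4 carries the ethoxy group and C2 is the terminal carbon with its hydrogen. Two bonds form, C6-C4 and N7-C2. The product is a five-membered ring that bears the phenyl, ethoxy and methyl groups.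

The forecaster judged C6 to be the electrophilic end of the dipole and N7 the nucleophilic end. It reasoned that pairing C6 with C4 and N7 with C2 would put like with like. The forecaster concluded that this poor charge match would cost more than a well-matched addition. It also judged that a reactive dipole would keep the barrier in check. The forecaster expected C6-C4 to stay the longer of the two forming bonds at the transition state, with the phenyl ring on one of its atoms and the ethoxy group on the other. N7-C2 should be the shorter one at that point. The forecaster reasoned that a strongly downhill step would place the transition state early on the path.

Now the calculation. Energies are given in electronic energy at ωB97M-V/def2-TZVP//B3LYP-D3(BJ)/def2-SVP in the gas phase, unless something else is named, and a barrier is counted from the complex of the two partners. The saddle point of the step has a single imaginary frequency of 318i cm-1, and the path has a single stage. Across that path the calculation gives a reaction energy of -112.0 kcal/mol in electronic energy between the minima at the two ends of the path at ωB97M-V/def2-TZVP//B3LYP-D3(BJ)/def2-SVP in the gas phase.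

The height of the climb is the next question. For that climb, with the saddle point and the minima on both sides kept as optimised at B3LYP-D3(BJ)/def2-SVP, the barrier in electronic energy above the complex of the two partners in the gas phase comes to 10.4 kcal/mol at B3LYP-D3(BJ)/def2-SVP, 8.7 kcal/mol at B3LYP-D3(BJ)/6-31G(d), 14.2 kcal/mol at M06-2X/def2-TZVP, 12.7 kcal/mol at ωB97X-D/def2-SVP and 11.3 kcal/mol at ωB97M-V/def2-TZVP. The blind forecast of 14.0 kcal/mol for the barrier in electronic energy above the complex of the two partners at ωB97M-V/def2-TZVP//B3LYP-D3(BJ)/def2-SVP in the gas phase came out 2.7 kcal/mol too high.

The geometry of the saddle point comes next, one forming bond at a time. The optimised structure has a C6-C4 distance of 2.34 Å at the transition state, against a C6-C4 distance of 1.43 Å at the product end of the path. The blind forecast of 2.35 Å for C6-C4 at the transition state came out 0.01 Å too long, which counts as a hit. The other forming bond shows an N7-C2 distance of 2.47 Å, against an N7-C2 distance of 1.37 Å at the product end of the path. The blind forecast of 2.20 Å for N7-C2 at the transition state came out 0.27 Å too short.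

The electrons come next, and with them a convention. Charges are IAO charges and bond orders are Wiberg bond orders in the IAO basis, at B3LYP-D3(BJ)/def2-SVP. Partner B offers the HOMO of partner B at -6.5 eV at B3LYP-D3(BJ)/def2-SVP, and partner A offers the LUMO of partner A at -1.4 eV at B3LYP-D3(BJ)/def2-SVP. Between the separate partners, the gap from the HOMO of partner B to the LUMO of partner A at B3LYP-D3(BJ)/def2-SVP, 5.1 eV, is smaller than the gap from the HOMO of partner A to the LUMO of partner B at B3LYP-D3(BJ)/def2-SVP, 7.1 eV. The next question is the charge that passes between the two. Partner A has given up 0.08 e of charge at the transition state, and partner B has taken up 0.08 e of charge at the transition state.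

The last question is the look of the transition state. The two forming bonds carry a bond order of 0.21 for C6-C4 at the transition state and a bond order of 0.18 for N7-C2. The two bonds drawn as triple bonds in the partners stand at a bond order of 2.03 for C6-N5 and a bond order of 2.54 for C4-C2. C6-C4 stands at 17% of its change in bond order, and N7-C2 stands at 14% of its change in bond order. On average the two forming bonds stand at 15% of their change in bond order. The imaginary mode divides its motion as well: C6-C4 makes up 58% of the stretching of the two forming bonds in the imaginary mode, and N7-C2 makes up 42% of the stretching of the two forming bonds in the imaginary mode. The calculation assigns a synchronicity of 0.93 at the transition state, and at the transition state, C6-C4 and N7-C2 are about equally far along. The blind forecast that the transition state would be early holds: this is an early transition state.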